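In `C1CC(C[S@H+:3][SiH2-:7])C1>>C1CC(C[S:3][SiH3:7])C1`, the bond Si7-H3 has to be made and the bond S3-H3 has to be broken. As drawn, from left to right, this step is a shift of a hydrogen from sulfur to silicon in the Lewis adduct of a silylene with a single thiol molecule, the second half of the insertion into the S-H bond, computed in the gas phase. The reactant `[SiH2-:7][SH+:3]CC1CCC1` has a three-coordinate sulfur: S3 carries H3, Si7 and the methylene carbon of a cyclobutylmethyl group, and it bears the formal positive charge. Si7 is three-coordinate as well, with two hydrogens beside S3, and it bears the formal negative charge. The ring of four carbons is joined to S3 through that methylene carbon, and H3 is the sole hydrogen on S3. In the product `[SiH3:7][S:3]CC1CCC1`, Si7 bears three hydrogens, one of them the former H3, and S3 is two-coordinate, bonded to Si7 and the methylene carbon; both atoms are formally neutral. Gas phase, electronic energies, barriers from the reactant at its lowest located minimum; the geometries come from B3LYP-D3(BJ)/def2-SVP. This step's barrier is 18.5 kcal/mol at M06-2X/def2-TZVP and 19.6 kcal/mol at ωB97M-V/def2-TZVP: it moves by +1.1 kcal/mol. The moves of 141 steps computed alike in its class have the median +1.0 kcal/mol; the middle eight tenths reach from +0.7 kcal/mol to +1.3 kcal/mol: this step lies inside that span. Take the barrier at M06-2X/def2-TZVP of a next step computed alike and add the median of its class; the barrier at ωB97M-V/def2-TZVP should lie within 0.3 kcal/mol of that: among the steps counted the allowance covered eight of ten or more. With no median added, this step's two barriers, 18.5 kcal/mol and 19.6 kcal/mol, are 1.1 kcal/mol apart; the sum with the median is 19.5 kcal/mol, 0.1 kcal/mol the distance left: within the allowance. The 141 steps counted include this step.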